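`C[CH:8](C)[CH2:4][N+:3](C)(C)[O-:5]`

Two methyl groups, the negatively charged oxygen O5 and the methylene carbon C4 sit on the positively charged nitrogen N3 of the amine oxide in `C[CH:8](C)[CH2:4][N+:3](C)(C)[O-:5]>>C[C:8](C)=[CH2:4].C[N:3](C)[OH:5]`. Next to C4 stands C8, which bears two methyl groups and the hydrogen H8. The step drawn here, read from left to right, is a Cope elimination. One molecule stands on the left and two on the right: the alkene isobutene and the neutral dimethylhydroxylamine. The new bond on the product side is H8-O5: H8 passes from C8 to O5, and H8-C8 is lost. C4-N3 breaks, and this separates the carbon skeleton from the nitrogen fragment. C8-C4 rises to a double bond. In isobutene, C4 is a methylene end and C8 carries two methyl groups. In dimethylhydroxylamine, the uncharged N3 carries two methyl groups and a hydroxyl group made up of O5 and the former H8.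

Reaction energies are differences between the separate, relaxed molecules of the two sides; the energies are electronic, in the gas phase; the two levels differ in how the energy is computed, not in the structures: the geometries are those of B3LYP-D3(BJ)/def2-SVP. For this step the calculation gives a reaction energy of -4.7 kcal/mol at B3LYP/def2-SVP and of 2.3 kcal/mol at B3LYP-D3(BJ)/def2-SVP; the shift is +7.0 kcal/mol; the reaction energy's sign turns between the two levels. In this class, with 61 steps counted, the median shift is +8.2 kcal/mol and eight of ten fall between +6.5 kcal/mol and +10.3 kcal/mol; this step is not among those counted; it lies inside that span. On a further step of the class, add 8.2 kcal/mol to the value at B3LYP/def2-SVP, and the result estimates that step's reaction energy at B3LYP-D3(BJ)/def2-SVP; 2.1 kcal/mol is the margin, that span's farthest reach from its median; the margin tells how well the one level can stand in for the other in this class, not how accurate either is. For this step the rule yields -4.7 kcal/mol plus 8.2 kcal/mol, that is 3.5 kcal/mol, against 2.3 kcal/mol at B3LYP-D3(BJ)/def2-SVP; the difference, 1.2 kcal/mol, is inside the margin.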